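The bonds to be made and broken can be read off the reaction as drawn: `[C@@H]12[C@@](C)(C[C@@]3([C@@H](CC1)[C@]1(C)[C@H](CCCC(C)(C)C([C@@H]1C3)=O)O)C2)[OH:2].C[C:4](=O)[n+:1]1ccn(C)c1.C(=O)(C(C)C)[O-:5]>>C1[C@H]2C(=O)C(CCC[C@@H]([C@@]2(C)[C@@H]2CC[C@H]3[C@](C[C@]21C3)(C)[O:2][C:4](=O)C)O)(C)C.C(C)(C([OH:5])=O)C.c1c[n:1]cn1C`. O2-C4 and H2-O5 form; C4-N1 and O2-H2 break. As drawn, the step is an acyl transfer from an acyl imidazolium ion to an alcohol, with a carboxylate taking the proton.

What sits on these atoms? O2 belongs to a hydroxyl group on a ring carbon that also carries a methyl group. That carbon is bonded to three other carbons. The substrate holds a second hydroxyl group and a ketone as well, and these bear no labels. C4 carries a methyl group and a carbonyl oxygen besides N1. The acetyl methylimidazolium is a cation with a five-membered ring that holds two nitrogens. The nitrogen that lacks the acetyl group carries a methyl group. The isobutyrate is an anion, and O5 is one of its two carboxylate oxygens.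

A careful reader wants yardsticks before judging any saddle point. What are the bonds that break like in the reactants? The calculation finds C4-N1 of length 1.46 Å at the reactant end of the path and O2-H2 at 0.98 Å at the path's start. And what of the bonds that form, in the products? Here the optimised structures have O2-C4 at 1.36 Å at the path's end and H2-O5 at 0.98 Å at the path's product end.

Now the saddle point. How close do O2 and N1 each stand to C4? The structure has an O2-C4 length of 1.68 Å in the transition structure and C4-N1 at 1.59 Å at the saddle point. Where does H2 stand between O2 and O5? Around this hydrogen there is O2-H2 at 1.19 Å in the transition structure and H2-O5 at 1.23 Å at the transition state.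

Lengths are one measure, and bonding is another: Wiberg bond orders come from GFN2-xTB. How is the bonding around C4 shared out? The computed values are a bond order of 0.58 for O2-C4 at the transition state and a bond order of 0.71 for C4-N1. And around H2? Here the calculation yields a bond order of 0.41 for O2-H2 and a bond order of 0.41 for H2-O5.

Two questions remain: what is the barrier, and where does the step finish?

Behind the geometries and energies stands a neural network potential named OrbMol v2. The potential approximates ωB97M-V/def2-TZVPD. Each electronic energy holds a correction from a small network taught on like steps at the potential's target DFT level. Barriers are counted from the path's first minimum, as gas-phase electronic energy; in that minimum the molecules form a single complex. In the calculation the step has an activation barrier of 16.6 kcal/mol. Computed for the whole step is an energy change of -13.4 kcal/mol from one end of the path to the other, where the products lie together as one complex. Just one starting arrangement and conformer of the partners was followed. Zero-point energy is left out of the electronic energies, while a hydrogen moves in this step. At the end of this path the imidazole has left the carbon; a shallow tetrahedral adduct on the way is not ruled out at the reference level.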